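`C[O:4][C@H:3](C=O)[CH3:9]`

Start with what sits on C3 in `C[O:4][C@H:3](C=O)[CH3:9]`. This carbon carries four different things: the methoxy oxygen O4, the aldehyde group, the hydrogen H3 and the methyl carbon C9. The products are `C[O+:4]=[C:3]=C[O-]` and methane, `[CH4:9]`. The methyl group and the hydrogen both leave the same carbon and end up joined to each other.

In terms of bonds, C3-H3 breaks, C3-C9 breaks, and C9-H3 forms. At the saddle point C3, H3 and C9 make up a three-membered ring of reacting atoms, and O4 stands outside that ring. The bond O4-C3, drawn single in the starting aldehyde, rises to a double bond in the drawn product, where O4 bears a formal positive charge and the former aldehyde oxygen a formal negative one. In that drawing the bond from C3 to the former aldehyde carbon also rises to a double bond, and the aldehyde C=O drops to a single bond.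

All structures along this step, the saddle point and the minima on both sides, were optimised at B3LYP-D3(BJ)/def2-SVP in the gas phase. Every other level named below is a single point on those structures.

How high is the climb for pushing methane out of one carbon, and how far does the answer depend on the level chosen? A word on conventions comes before any energy: energies are given in electronic energy at B3LYP-D3(BJ)/def2-SVP in the gas phase, unless something else is named, and a barrier is counted from the minimum at the reactant end of the path.

For the barrier, with the saddle point and the minima on both sides kept as optimised at B3LYP-D3(BJ)/def2-SVP, the barrier in electronic energy above the minimum at the reactant end of the path in the gas phase comes to 75.0 kcal/mol at B3LYP-D3(BJ)/def2-SVP, 74.8 kcal/mol at B3LYP/def2-SVP, 80.5 kcal/mol at M06-2X/def2-TZVP and 79.9 kcal/mol at ωB97M-V/def2-TZVP.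

What does the step cost from one end to the other? At the level of the geometries the calculation finds a reaction energy in electronic energy between the minima at the two ends of the path at B3LYP-D3(BJ)/def2-SVP in the gas phase that comes to 61.9 kcal/mol. Next comes a reaction energy in electronic energy between the minima at the two ends of the path at B3LYP/def2-SVP//B3LYP-D3(BJ)/def2-SVP in the gas phase that comes to 60.3 kcal/mol. The third level yields a reaction energy in electronic energy between the minima at the two ends of the path at M06-2X/def2-TZVP//B3LYP-D3(BJ)/def2-SVP in the gas phase that comes to 64.1 kcal/mol. The fourth returns a reaction energy in electronic energy between the minima at the two ends of the path at ωB97M-V/def2-TZVP//B3LYP-D3(BJ)/def2-SVP in the gas phase that comes to 61.6 kcal/mol.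

Now the shifts of the barrier against the level of the geometries, in the same order. To begin, going from B3LYP-D3(BJ)/def2-SVP to B3LYP/def2-SVP//B3LYP-D3(BJ)/def2-SVP, in electronic energy in the gas phase, moves the barrier, counted from the minimum at the reactant end of the path, by 0.2 kcal/mol, which counts as about the same. Then, going from B3LYP-D3(BJ)/def2-SVP to M06-2X/def2-TZVP//B3LYP-D3(BJ)/def2-SVP, in electronic energy in the gas phase, raises the barrier, counted from the minimum at the reactant end of the path, by 5.5 kcal/mol. Finally, going from B3LYP-D3(BJ)/def2-SVP to ωB97M-V/def2-TZVP//B3LYP-D3(BJ)/def2-SVP, in electronic energy in the gas phase, raises the barrier, counted from the minimum at the reactant end of the path, by 4.9 kcal/mol.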